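When sulfur arrives at the far end of the alkyne, how much of the carbon-oxygen bond at the other end is still in place? Let us put the step on the board and read it slowly: `C[S@:5](=O)[O:6][CH2:1][C:8]#[C:3]c1cccc([N+](=O)[O-])c1>>C[S@:5](=O)(=[O:6])[C:3](c1cccc([N+](=O)[O-])c1)=[C:8]=[CH2:1]`. As drawn, from left to right, this step is a [2,3] rearrangement of a propargyl sulfinate to an allenyl sulfone.

We begin on the left. S5 carries a methyl group, an oxo oxygen and O6. O6 leads on to the methylene carbon C1, and C1 is joined to C8, one end of the triple bond. The other end of that triple bond, C3, bears an aryl ring with a nitro group on it. Now the right side. C3 holds sulfur and the ring, while C3, C8 and C1 make up an allene. So C3-S5 forms and C1-O6 breaks. In the same step C8-C1 rises to a double bond, O6-S5 rises to a double bond, and C3-C8 drops from a triple to a double bond. S5, O6, C1, C8 and C3 form a ring of five atoms at the transition state.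

What do we have to ask of that ring? How long are the two bonds there, and does a single motion carry both of them? The bond orders are of Wiberg's kind, in the IAO basis and the charges are IAO charges, at B3LYP-D3(BJ)/def2-SVP.

The two ends of the path give us a C1-O6 distance of 1.43 Å at the reactant end of the path and a C3-S5 distance of 1.83 Å at the product end of the path. The optimised saddle point has C3-S5 at 1.96 Å and C1-O6 at 1.60 Å at the transition state. How far has each bond come by then? C3-S5 stands at 82% of its change in bond order, and C1-O6 stands at 24% of its change in bond order. That answers our opening question: C3-S5 is further along than C1-O6 at the transition state. What about the whole path? Along the path C1-O6 lags behind C3-S5, and the path has a single stage.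

Where does this crest lie between the two ends? The two forming and breaking bonds have made 53% of their change in bond order on average at the transition state, and the saddle point is central. How do the imaginary mode's two bonds share the motion? Of the stretching of the two forming and breaking bonds in the imaginary mode, C3-S5 makes up 49%.

What is happening along the carbon chain that becomes the allene? The saddle point has a bond order of 1.98 for C3-C8 at the transition state and a bond order of 1.21 for C8-C1.

Where does charge go as S5 binds C3? S5 carries a charge of 1.24 e on S5 at the reactant end of the path, then a charge of 1.66 e on S5 at the transition state. On the alkyne end, C3 carries a charge of -0.02 e on C3 at the reactant end of the path, then a charge of -0.20 e on C3 at the transition state.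

Now for the height of the crest, and we need the convention for energies. Energies are given in free energy (harmonic, 1 atm) at ωB97M-V/def2-TZVP//B3LYP-D3(BJ)/def2-SVP in the gas phase, unless something else is named, and a barrier is counted from the minimum at the reactant end of the path. How high is it, and how does the answer vary with the method? The barrier in free energy (harmonic, 1 atm) above the minimum at the reactant end of the path in the gas phase, always with the saddle point and the minima on both sides as optimised at B3LYP-D3(BJ)/def2-SVP, comes to 34.8 kcal/mol at B3LYP-D3(BJ)/def2-SVP, 36.5 kcal/mol at M06-2X/6-311+G(d,p), 35.3 kcal/mol at M06-2X/6-31G(d), 34.9 kcal/mol at ωB97X-D/def2-SVP and 28.5 kcal/mol at ωB97M-V/def2-TZVP.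

What happens once a continuum surrounds the molecule? The barrier, counted from the minimum at the reactant end of the path, falls by 3.4 kcal/mol on the way from the gas phase into the SMD (solvation model based on density) continuum model of acetonitrile, at B3LYP-D3(BJ)/def2-SVP, in electronic energy.

Where does the step end? The calculation closes it with a -11.1 kcal/mol reaction energy at ωB97M-V/def2-TZVP//B3LYP-D3(BJ)/def2-SVP in the gas phase, in free energy (harmonic, 1 atm), between the minima at the two ends of the path.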